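Start with the bonds that have to be made and broken, and read them off the labelled reaction: `O=[N+]([O-])c1cccc(-[c:6]2[n:10][n:5][cH:11][n:3][n:9]2)c1.CO[C:7]#[CH:2]>>CO[C:7]1=[CH:2][C@@:6]2(c3cccc([N+](=O)[O-])c3)[N:10]=[N:5][C@@H:11]1[N:3]=[N:9]2`. The step drawn here, read from left to right, is a Diels-Alder reaction of an azine with an alkyne.

Which bonds are new on the product side? You find two: C6-C2 and C11-C7. Which are gone? Look for a pair of atoms bonded on the left and unbonded on the right, and you find none. What are the two molecules on the left? The azine is a six-membered ring of two carbons and four nitrogens, with C6 and C11 opposite each other: C6 is bonded to N9 and N10, C11 to N3 and N5, and the links N9-N3 and N10-N5 complete the ring. The alkyne is methoxyacetylene, with a triple bond between C7 and C2. What sits at the reacting atoms? C6 carries a phenyl ring with a nitro group in the meta position, and C11 carries a hydrogen; C7 carries the methoxy group, and C2 a hydrogen. And the right side? You have one bicyclic molecule, in which three bridges of two atoms each link C6 and C11. In the bridge that comes from the alkyne, C2-C7 is a double bond. In the other two bridges, N9-N3 and N10-N5 each rise to a double bond, while C6-N9, C6-N10, N3-C11 and N5-C11 each drop to a single bond.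

By reaction energy is meant the difference between the separate, relaxed molecules of the two sides; the two levels differ in how the energy is computed, not in the structures: the geometries are those of B3LYP-D3(BJ)/def2-SVP; all energies are electronic energies in the gas phase. The reaction energy of this step is -36.2 kcal/mol at B3LYP/def2-SVP, -44.5 kcal/mol at B3LYP-D3(BJ)/def2-SVP: a shift of -8.3 kcal/mol. Over 182 counted steps of this class, the same change of level shifts the reaction energy by -8.8 kcal/mol in the median, by -11.0 kcal/mol to -6.9 kcal/mol in eight of ten; this step is among those counted and lies inside that span. On a further step of the class, take 8.8 kcal/mol off its reaction energy at B3LYP/def2-SVP to estimate the one at B3LYP-D3(BJ)/def2-SVP, allowing 2.2 kcal/mol (how far that span reaches from its median); the margin is on the shift between the two levels alone, not on how accurate either level is. For this step the rule yields -36.2 kcal/mol less 8.8 kcal/mol, that is -45.0 kcal/mol; the value computed at B3LYP-D3(BJ)/def2-SVP is -44.5 kcal/mol; the two values lie 0.5 kcal/mol apart, inside the margin; without the median shift the two values lie 8.3 kcal/mol apart.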